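Let us read the two drawings before anything else. The alkene partner is `C[C:5](N)=[CH2:8]`: C5 carries a methyl group and an amino group, and C8 is the unsubstituted methylene end of the double bond. The other partner is `C1[NH:7][N:6]1[NH2:4]`: a three-membered ring made of one carbon and the two nitrogens N6 and N7. N7 bears the hydrogen H7, and N6 bears the amino group N4 outside the ring.

The products are `C1[N:7]=[N:6]1` and `C[C:5](N)([CH3:8])[NH2:4]`. Comparing the two sides, C8-H7 forms and C5-N4 forms, while H7-N7 breaks and N4-N6 breaks. In the drawings N6-N7 rises to a double bond, and C5-C8 drops to a single bond. At the saddle point the reacting atoms form a ring of six.

What would we guess with no numbers on the board? The forecaster reasoned that the amino group is a heavy fragment whose new bond to carbon should form late. It thought that the methyl and amino groups on C5 would keep the incoming N4 at a long distance. The forecaster judged the nitrogen-nitrogen bond to the amino group to be weak, and it reasoned that the lone pairs on N6 and N7 should help it break. It therefore expected N4-N6 to be stretched and further along than C5-N4 at the saddle point. For the height of the climb, the forecaster thought of a cyclic transfer that would have to break a bond between heavy atoms.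

The RGD1 data set reports no path followed from this saddle point at a DFT level; it assigned the saddle point to this reaction with a trained classifier. The saddle point and the energies are the set's: electronic energies at B3LYP-D3/TZVP in the gas phase, each side as the set optimised it, each molecule on its own. Ours, at B3LYP-D3(BJ)/def2-SVP on the set's geometries, are the bond orders (Wiberg, IAO basis) and the IAO charges.

Now we ask how long the four bonds are in the optimised structure, which has lengths of 1.12 Å for C8-H7 and 2.36 Å for C5-N4 and 1.90 Å for H7-N7 and 1.48 Å for N4-N6 at the transition state. For the new bond to carbon, the forecast of 2.05 Å for C5-N4 was 0.31 Å too short. The forecast of 1.78 Å for N4-N6 was 0.30 Å too long.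

How far has each bond come? On the hydrogen side, C8-H7 stands at 83% of its change in bond order, and H7-N7 stands at 86% of its change in bond order. On the amino side, C5-N4 stands at 20% of its change in bond order, and N4-N6 stands at 7% of its change in bond order. Setting the two sides of the six-atom ring against each other: at the transition state, C8-H7 is further along than C5-N4, and at the transition state, H7-N7 is further along than N4-N6. As to the two bonds at N4, the blind forecast that N4-N6 would be further along than C5-N4 at the transition state has the numbers leaning against it: they put C5-N4 ahead, though not by enough on every measure for a firm call. Over all four, the four forming and breaking bonds have made 49% of their change in bond order on average at the transition state, and the transition state is central.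

Only now do we ask how high the climb is. The calculation finds a barrier above the separate reactants that comes to 40.1 kcal/mol. Against that height, the blind forecast of 31.0 kcal/mol for the barrier was 9.1 kcal/mol too low. Comparing the two sides, we have a -26.1 kcal/mol reaction energy. The way back then faces a reverse barrier of 66.3 kcal/mol above the separate products.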